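Question: for the step `CC(C)/[N:9]=[C:7](\C)[N-:1][N+:4]#[C:3]C1OCCO1>>CC(C)[n:9]1[c:7](C)[n:1][n:4][c:3]1C1OCCO1`, how high is the barrier, and which quantity does that number stand for?

The bond that has to be made is C3-N9, and no bond has to be broken outright. C3 is the carbon of the C3-N4 triple bond and carries the dioxolane ring. N9 is the nitrogen of the C7-N9 double bond and carries the isopropyl group. C7 carries the methyl group. In the reactant, N1 bears the formal negative charge and N4 the formal positive one, whereas the product carries no formal charges and holds a five-membered ring with three nitrogens. Along the path, the computed order goes up at N1-C7 and down at C3-N4 and C7-N9. The step drawn here, read from left to right, is a ring closure of an N-imidoyl nitrile imine to a 4H-1,2,4-triazole.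

Three questions are open. How high is the saddle point? What happens to that number as the kind of energy changes? From which point is it counted?

Throughout, energies are given in electronic energy at ωB97M-V/def2-TZVP//B3LYP-D3(BJ)/def2-SVP in the gas phase and a barrier is counted from the reactant at its lowest located minimum, unless something else is named. The answer starts from the bare electronic energy, where the step has a barrier that comes to 5.8 kcal/mol above the reactant at its lowest located minimum, in electronic energy at ωB97M-V/def2-TZVP//B3LYP-D3(BJ)/def2-SVP in the gas phase. With the zero-point term included, the step shows a barrier that comes to 5.4 kcal/mol above the reactant at its lowest located minimum, in electronic energy with zero-point energy at ωB97M-V/def2-TZVP//B3LYP-D3(BJ)/def2-SVP in the gas phase. Next in the sequence comes a barrier that comes to 4.9 kcal/mol above the reactant at its lowest located minimum, in enthalpy at ωB97M-V/def2-TZVP//B3LYP-D3(BJ)/def2-SVP in the gas phase.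

The quantity of activation that enters the rate constant is the difference between the transition state and the reactant at a given temperature and standard state. For this step the calculation places it at a barrier that comes to 6.6 kcal/mol above the reactant at its lowest located minimum, in free energy (harmonic, 1 atm) at ωB97M-V/def2-TZVP//B3LYP-D3(BJ)/def2-SVP in the gas phase. The treatment of the low modes brings a barrier that comes to 6.1 kcal/mol above the reactant at its lowest located minimum, in free energy (low modes after Grimme, 1 atm) at ωB97M-V/def2-TZVP//B3LYP-D3(BJ)/def2-SVP in the gas phase. The change of standard state, applied to the harmonic value, brings a barrier that comes to 6.6 kcal/mol above the reactant at its lowest located minimum, in free energy (harmonic, 1 M) at ωB97M-V/def2-TZVP//B3LYP-D3(BJ)/def2-SVP in the gas phase. Applied to the low-mode value, it brings a barrier that comes to 6.1 kcal/mol above the reactant at its lowest located minimum, in free energy (low modes after Grimme, 1 M) at ωB97M-V/def2-TZVP//B3LYP-D3(BJ)/def2-SVP in the gas phase.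

Now the starting point of the count. The reactant is one molecule, so there are no two partners to separate. The minimum at the reactant end of the path is a starting point of its own, and counting from there yields a barrier that comes to 5.8 kcal/mol above the minimum at the reactant end of the path, in electronic energy at ωB97M-V/def2-TZVP//B3LYP-D3(BJ)/def2-SVP in the gas phase.

Last comes where the step leads. The step has a reaction energy of -63.8 kcal/mol between the minima at the two ends of the path, in electronic energy at ωB97M-V/def2-TZVP//B3LYP-D3(BJ)/def2-SVP in the gas phase. It also shows a reaction energy of -56.5 kcal/mol between the minima at the two ends of the path, in electronic energy at B3LYP-D3(BJ)/def2-SVP in the gas phase.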